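Which bonds are made and broken in the step `N#Cc1cccc(/[CH:4]=[CH:5]\[CH2:9][SiH3:3])c1>>N#Cc1cccc([C@H:4]([CH:5]=[CH2:9])[SiH3:3])c1`, and what does the calculation give for its barrier? As drawn, from left to right, this step is a 1,3-silyl shift of an allylsilane. Si3-C4 forms. Si3-C9 breaks. In the same step C5-C4 drops to a single bond and C9-C5 rises to a double bond. The reacting atoms are thus one silicon and three carbons: Si3, C4, C5 and C9.

The reactant is a benzene ring with two substituents meta to each other: a cyano group and a chain of three carbons that starts at C4. C4 bears the ring and one hydrogen, and it is doubly bonded to C5. C5 bears one hydrogen. The double bond is cis as drawn, with the ring on C4 and C9 on C5 standing on the same side. C9 is a methylene carbon, bonded to C5 and to Si3. Si3 is a silyl group with three hydrogens, and C9 is its one carbon partner. The reactant has no stereocentre. The cyano group and the benzene ring are drawn alike on both sides of the arrow, and the ring stays attached to C4.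

In the product, C4 bears the ring, one hydrogen, C5 and the silyl group, and it is a stereocentre as drawn. C5 and C9 now make a terminal vinyl group, with C9 as its methylene end.

On geometries from B3LYP-D3(BJ)/def2-SVP throughout: electronic energies in the gas phase, with barriers from the reactant at its lowest located minimum. This step's barrier is 48.1 kcal/mol at B3LYP-D3(BJ)/def2-SVP and 46.7 kcal/mol at B3LYP-D3(BJ)/def2-TZVP: it moves by -1.4 kcal/mol. That move has a median of -1.3 kcal/mol in its class (138 steps computed alike) and runs from -1.6 kcal/mol to -0.9 kcal/mol in eight of ten: this step lies inside that span. In eight of ten or more of these steps the class's median, added to the barrier at B3LYP-D3(BJ)/def2-SVP, gave the barrier at B3LYP-D3(BJ)/def2-TZVP to within 0.4 kcal/mol: on a next step of the class computed alike allow for that much. For this step too the sum came within the allowance: 46.8 kcal/mol, 0.1 kcal/mol from its barrier at B3LYP-D3(BJ)/def2-TZVP; taken as it is, the barrier at B3LYP-D3(BJ)/def2-SVP misses that at B3LYP-D3(BJ)/def2-TZVP by 1.4 kcal/mol; this step is one of the 138 steps counted.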